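Of the bonds to be made and broken in `O=[C:7]1[CH:8]=[C:2](Cl)[C@@H:3]1c1ccco1>>O=[C:7]=[CH:8]/[C:2](Cl)=[CH:3]/c1ccco1`, there is one, C7-C3, which breaks, and none forms. The step drawn here, read from left to right, is an electrocyclic ring opening of a cyclobutenone to a vinylketene. The reactant, `O=[C:7]1[CH:8]=[C:2](Cl)[C@@H:3]1c1ccco1`, contains a four-membered ring made up of carbon atoms alone, one of them a carbonyl carbon. In that ring, C7 carries the carbonyl oxygen, and C8, with one hydrogen, is drawn double-bonded to C2, which bears the chlorine. C3, the stereocentre of the reactant, carries one hydrogen and a furyl group. The product, `O=[C:7]=[CH:8]/[C:2](Cl)=[CH:3]/c1ccco1`, is an open chain of four carbons, with C7 and C3 as its two ends. C7-C8 rises to a double bond, and this places C7 between two double bonds, one to its oxygen and one to C8, as the ketene carbon. C8-C2 drops to a single bond, and this is now the link between the ketene unit and the vinyl unit. C2-C3 rises to a double bond, with the chlorine on C2 and the furyl group on C3. C3 is no longer a stereocentre, and the new C2-C3 double bond is drawn with C8 and the furyl group trans to each other. Each reaction energy is the difference between the minima at the two ends of the path: what the product side has, less what the reactant side has; throughout this class one molecule becomes another; the level is B3LYP-D3(BJ)/def2-SVP in the gas phase, for geometries and harmonic frequencies too. This step's reaction energy: -7.5 kcal/mol in electronic energy, -8.4 kcal/mol with zero-point energy; the correction is -0.9 kcal/mol. Zero-point energy is what vibrations hold even at absolute zero; no molecule is gained or lost here, so the correction reflects stiffer or softer vibrations, not more or fewer of them. Across all classes, over 550 computed steps in which one molecule becomes another (none larger than 23 non-hydrogen atoms), the middle one of the corrections is +0.3 kcal/mol; four in five stay between -1.0 kcal/mol and +2.1 kcal/mol; without a class to go by, the estimate is the electronic reaction energy itself, give or take 1.8 kcal/mol. The 127 steps counted for this class have their median correction at -0.9 kcal/mol, and four in five of the corrections lie between -1.3 kcal/mol and -0.5 kcal/mol; the step told here stands inside that range. Knowing the class sharpens the estimate: take 0.9 kcal/mol off the electronic reaction energy of a further step to reach the one with zero-point energy, margin 0.4 kcal/mol (how far that range reaches from its median); neither margin says how accurate a reaction energy is at this level: each measures the spread of the correction. This step by the coarser rule: -7.5 kcal/mol unchanged, against -8.4 kcal/mol from the calculation, a gap of 0.9 kcal/mol, inside that rule's margin of 1.8 kcal/mol. The class's rule on this step: -7.5 kcal/mol less 0.9 kcal/mol gives -8.4 kcal/mol, which is the computed value to the tenth; here the class's rule comes nearer.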